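I start from the drawing: `CO[C:2]1=[C:5](Cl)[C:3](=[O:8])[C:7](=[O:9])[O:1]1>>CO[C:2]([C:5](Cl)=[C:3]=[O:8])=[O:1].[C-:7]#[O+:9]`. The forecaster thought at once of the link between the two carbonyl carbons, C7 and C3, as the weak spot.

Now I read the structures for myself and commit to each step. The reactant is a five-membered ring. Walking round it, I pass O1, C2, C5, C3 and C7. C2 carries the methoxy group. C5 carries the chlorine. C3 carries O8 as a carbonyl oxygen, and C7 carries O9 the same way. A double bond joins C2 and C5. C7 has two ring neighbours, O1 and C3. Both O1-C7 and C7-C3 break, so C7 leaves with O9 still on it. Two bonds break, and no new bond joins atoms that were apart. What stays behind is an open chain. O1-C2 rises to a double bond and becomes the ester carbonyl. C3-C5 rises to a double bond. C5-C2 drops to a single bond. In the departing unit, C7-O9 rises to a triple bond. C3 ends with double bonds on both sides, to C5 and to O8. I commit to that reading. As drawn, from left to right, this step is a loss of carbon monoxide from a furan-2,3-dione to an alpha-oxoketene.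

The forecaster reasoned that C7-C3 joins two carbonyl carbons and should give way readily. The forecaster expected this bond to stretch beyond the midpoint of its break. It argued that lactone conjugation should give O1-C7 partial double-bond character. The forecaster expected that bond to trail and to stay the shorter of the two at the saddle. The forecaster pictured a geometry roughly midway between ring and open fragments, which should make a central transition state. The forecaster reasoned that a product with added conjugation and a free small molecule should keep the height in check. It guessed a height from that.

I turn to the calculation and take the height of the climb. What follows is electronic energy with zero-point energy at ωB97X-D/def2-TZVP on geometries from B3LYP-D3(BJ)/def2-SVP in the gas phase wherever nothing else is named, with each barrier counted from the reactant at its lowest located minimum. The barrier in electronic energy with zero-point energy above the reactant at its lowest located minimum in the gas phase, always with the saddle point and the minima on both sides as optimised at B3LYP-D3(BJ)/def2-SVP, comes to 17.8 kcal/mol at B3LYP-D3(BJ)/def2-SVP, 18.0 kcal/mol at M06-2X/def2-TZVP, 17.0 kcal/mol at ωB97M-V/def2-TZVP, 22.0 kcal/mol at ωB97X-D/def2-SVP and 19.4 kcal/mol at ωB97X-D/def2-TZVP. The blind forecast of 29.0 kcal/mol for the barrier in electronic energy with zero-point energy above the reactant at its lowest located minimum at ωB97X-D/def2-TZVP//B3LYP-D3(BJ)/def2-SVP in the gas phase was 9.6 kcal/mol too high.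

Where does the step end? For the whole step the calculation has a 4.7 kcal/mol reaction energy in electronic energy with zero-point energy between the separate, relaxed molecules of the two sides at ωB97X-D/def2-TZVP//B3LYP-D3(BJ)/def2-SVP in the gas phase.

Next I ask what a surrounding medium does to that climb. Going from the gas phase to the SMD (solvation model based on density) continuum model of acetonitrile at B3LYP-D3(BJ)/def2-SVP, in electronic energy, raises the barrier, counted from the reactant at its lowest located minimum, by 5.2 kcal/mol. Going from the gas phase to the SMD (solvation model based on density) continuum model of toluene at B3LYP-D3(BJ)/def2-SVP, in electronic energy, raises the barrier, counted from the reactant at its lowest located minimum, by 3.1 kcal/mol.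

Back to the atoms, one bond at a time. The optimised structures give O1-C7 at 1.42 Å at the reactant end of the path and O1-C7 at 2.15 Å at the transition state. The forecast of 1.75 Å for O1-C7 was 0.40 Å too short. The carbon-carbon partner in the break comes with C7-C3 at 1.56 Å at the reactant end of the path and C7-C3 at 2.03 Å at the transition state. The forecast of 2.05 Å for C7-C3 was 0.02 Å too long, which counts as a hit.

With the distances done, I look at the bonding. Bond orders are Wiberg bond orders in the IAO basis and charges are IAO charges, at B3LYP-D3(BJ)/def2-SVP. The two breaking bonds show an O1-C7 bond order of 0.19 at the transition state and a C7-C3 bond order of 0.38. The ester side of the chain carries an O1-C2 bond order of 1.56 and a C5-C2 bond order of 1.11. The ketene end carries a C3-C5 bond order of 1.44 and a C3-O8 bond order of 1.93. The departing unit carries a C7-O9 bond order of 2.42.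

I check the three atoms around the break. The calculation starts from O1 with a charge of -0.34 e at the reactant end of the path, C7 with a charge of 0.47 e and C3 with a charge of 0.28 e. Then come O1 with a charge of -0.46 e at the transition state, C7 with a charge of 0.30 e and C3 with a charge of 0.40 e.

Now the look of the path. The path runs in one stage. On the sequence, along the path O1-C7 changes before C7-C3. O1-C7 is further along than C7-C3 at the transition state. How far has each break come? O1-C7 has made 80% of its change in bond order at the transition state, and C7-C3 has made 56% of its change in bond order. The forecaster's guess that O1-C7 would trail and stay the shorter bond does not hold. On average the two breaking bonds stand at 68% of their change in bond order. The blind forecast that the transition state would be central does not hold: this is a late transition state.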